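I read the drawing before anything else. Here it is: `C[Si](C)(C)[N:9]=[N+:3]=[N-:2].C/[CH:5]=[CH:6]\OC(F)(F)F>>C[Si](C)(C)[N:9]1[N:3]=[N:2][C@H:5](C)[C@@H:6]1OC(F)(F)F`. N9 carries the trimethylsilyl group. N3 sits in the middle of the azide chain and bears the formal plus charge. N2 is the terminal nitrogen, with the formal minus charge and no substituent. On the alkene, C5 carries a methyl group. C6 carries an oxygen, and that oxygen carries a trifluoromethyl group. The methyl group and the oxygen are drawn on the same side of the double bond.

As drawn, from left to right, this step is a 1,3-dipolar cycloaddition of an azide to an alkene.

Now I do the bookkeeping. N9-C6 forms, so the silyl-bearing nitrogen ends up on the carbon with the oxygen. N2-C5 forms, so the terminal nitrogen ends up on the carbon with the methyl group. That makes two new bonds. N9-N3 drops to a single bond. C6-C5 drops to a single bond. The drawn product is a ring of five atoms, with the silyl group still on its nitrogen and the methyl group and the oxygen still on their carbons. All of that comes from the drawing alone. What the drawing leaves open is the height and the place of the transition state.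

Energies and bond orders come next, so I fix what they mean. Unless something else is named, an energy here is an electronic energy at B3LYP-D3(BJ)/def2-SVP in the gas phase and a barrier is counted from the complex of the two partners. The charges are IAO charges and the bond orders are of Wiberg's kind, in the IAO basis.

I follow the path now, starting from the reactant end. I keep my eye on N9 and C6, and on N2 and C5. Once 24% of the stretch of the path in which the bonds change lies behind, the electronic energy at B3LYP-D3(BJ)/def2-SVP in the gas phase has come to 20.7 kcal/mol above the complex of the two partners; N9-C6 measures 2.27 Å (bond order 0.16), N2-C5 measures 2.31 Å (0.16).

Where on this stretch does the transition state lie? 44% of the stretch of the path in which the bonds change lies before the transition state. How high does it stand? In the calculation, the transition state carries a barrier of 25.1 kcal/mol above the complex of the two partners, in electronic energy at B3LYP-D3(BJ)/def2-SVP in the gas phase. Beside it goes a barrier of 28.8 kcal/mol above the complex of the two partners, in electronic energy at ωB97M-V/def2-TZVP//B3LYP-D3(BJ)/def2-SVP in the gas phase. How far have the bond changes come at that point? Judged by how far the bond changes have come at the transition state, 38% on average (under 40% early, over 60% late), the transition state is early; the per cent of the stretch says where it lies on the way, which is another measure. Along the path the bonds change in one stage.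

I look again at N9 and C6, and at N2 and C5. Once 99% of the stretch of the path in which the bonds change lies behind, the electronic energy at B3LYP-D3(BJ)/def2-SVP in the gas phase has come to 9.8 kcal/mol below the complex of the two partners; N9-C6 measures 1.53 Å (bond order 0.96), N2-C5 measures 1.55 Å (0.94). The path goes on beyond the point at 99% of that stretch: the energy there is still 8.8 kcal/mol above the minimum at the product end of the path. The calculation gives a reaction energy that comes to -18.6 kcal/mol between the minima at the two ends of the path, in electronic energy at B3LYP-D3(BJ)/def2-SVP in the gas phase.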